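`[CH2:8]=[N+:9]=[N-:6].C/[CH:2]=[N:1]/c1ccc(Cl)cc1`

The bonds to be made are C8-C2 and N6-N1, in `[CH2:8]=[N+:9]=[N-:6].C/[CH:2]=[N:1]/c1ccc(Cl)cc1>>C[C@H:2]1[CH2:8][N:9]=[N:6][N:1]1c1ccc(Cl)cc1`. As drawn, from left to right, this step is a 1,3-dipolar cycloaddition of a diazo compound to an imine. The diazo compound is diazomethane, `[CH2:8]=[N+:9]=[N-:6]`: its methylene carbon C8 is doubly bonded to the central N9, which carries the formal positive charge, and the formal negative charge stands on the terminal N6. The imine, `C/[CH:2]=[N:1]/c1ccc(Cl)cc1`, is drawn as the E isomer. Its carbon C2 bears a methyl group and one hydrogen, and its nitrogen N1 bears a para-chlorophenyl group. C8-N9 drops to a single bond, and C2-N1 drops to a single bond. No bond of either molecule breaks outright. The product, `C[C@H:2]1[CH2:8][N:9]=[N:6][N:1]1c1ccc(Cl)cc1`, is a neutral five-membered ring of C2, C8, N9, N6 and N1, drawn without formal charges, and its one double bond lies between N9 and N6. C8 is now a methylene group between C2 and N9. C2 is a stereocentre, holding the methyl group, a hydrogen, C8 and N1, and the para-chlorophenyl group stays on N1. Every structure stays as optimised in the gas phase; a solvent model changes the energy alone; a barrier is counted from the separated molecules; all barriers rest on electronic energies from B3LYP-D3(BJ)/def2-SVP. From a conductor-like polarizable continuum model of acetonitrile to the SMD (solvation model based on density) continuum model of acetonitrile this step's barrier goes from 11.9 kcal/mol to 10.8 kcal/mol, a shift of -1.1 kcal/mol with the change of model. Taking the 65 counted steps of the class together, the shifts centre on a median of -0.9 kcal/mol, with eight of ten inside -1.5 kcal/mol to -0.4 kcal/mol; this step is one of the counted; it lies within that span. Should a further step of the class come up, its barrier in the conductor-like model of acetonitrile less 0.9 kcal/mol stands for the one in the SMD model of acetonitrile, the margin being 0.6 kcal/mol (so far does the span reach from its median); the margin is on the shift alone, not on how true either model is; at 0.6 kcal/mol the margin is over half of the median's 0.9 kcal/mol: the rule says which way the barrier shifts rather than how far. Worked through for this step, 11.9 kcal/mol less 0.9 kcal/mol equals 11.0 kcal/mol, while the SMD model of acetonitrile gives 10.8 kcal/mol, and that leaves 0.2 kcal/mol, inside the margin; the barrier in the conductor-like model of acetonitrile, left as it is, lies 1.1 kcal/mol from the value computed in the SMD model of acetonitrile.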